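`C[S@@+:6]([CH2-:8])[CH2:5][CH2:4]c1ncco1`

Note to self on this one. The ring where the bonds change has five atoms, H4, C4, C5, S6 and C8, and the step as drawn is `C[S@@+:6]([CH2-:8])[CH2:5][CH2:4]c1ncco1>>C[S:6][CH3:8].c1coc([CH:4]=[CH2:5])n1`.

As drawn, from left to right, this step is an alpha',beta elimination of a free sulfonium ylide over five centres, the ylide carbon taking the beta hydrogen, giving an alkene and a sulfide.

The left side is one neutral molecule, `[CH2-:8][S@+:6](C)[CH2:5][CH2:4]c1ncco1`, a sulfonium ylide: S6 carries the formal plus charge, and C8, a methylene end, carries the formal minus charge. A two-carbon chain runs from S6 through C5 to C4, and C4 stands directly on the oxazole ring, at the ring carbon between nitrogen and oxygen. C4 has two hydrogens in the ylide, and H4 is one of them. The right side is two neutral molecules: `C[S:6][CH3:8]`, dimethyl sulfide, which holds S6 and C8, and `[CH2:5]=[CH:4]c1ncco1`, the vinyl oxazole, which holds C4 and C5. One bond is new on the product side: H4-C8, which makes a methyl group of the methylene end. Two bonds are gone: H4-C4 and C5-S6, and the loss of C5-S6 is what separates the two product molecules. C4-C5 rises to a double bond. The formal charges on S6 and C8 are gone too. S6 is drawn as a stereocentre in the ylide; in the sulfide it bears two methyl groups, and the stereocentre is gone.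

Each reaction energy is the difference between the separate, relaxed molecules of the two sides: what the product side has, less what the reactant side has; the level is B3LYP-D3(BJ)/def2-SVP in the gas phase, for geometries and harmonic frequencies too; the class is one in which one molecule becomes two. For this step the calculation gives a reaction energy of -32.2 kcal/mol in electronic energy and of -33.5 kcal/mol with zero-point energy: its correction is -1.3 kcal/mol. Zero-point energy is what vibrations hold even at absolute zero; one molecule ends as two, so some vibrations have turned into free motion, and the product side holds less zero-point energy. Taking every class together, over 8,144 computed steps in which one molecule becomes two, none larger than 24 non-hydrogen atoms, the correction has a median of -3.8 kcal/mol, and four in five lie between -5.0 kcal/mol and -2.4 kcal/mol; so a step of no known class is estimated by its electronic reaction energy less 3.8 kcal/mol, with 1.4 kcal/mol as the margin. Set apart as this class, 50 counted steps show a median correction of -1.2 kcal/mol, with -1.7 kcal/mol to -1.0 kcal/mol for four in five; this step's own correction lies inside that range. With the class known, take 1.2 kcal/mol off a further step's electronic reaction energy to get the one with zero-point energy, with a margin of 0.5 kcal/mol, that range's farthest reach from its median; a margin here is on the correction alone, not on the reaction energy's own accuracy. Worked on this step, the rule by the count of molecules gives -36.0 kcal/mol; computed: -33.5 kcal/mol; 2.5 kcal/mol apart, outside the count's margin of 1.4 kcal/mol. The class's rule, worked likewise: -32.2 kcal/mol less 1.2 kcal/mol gives -33.4 kcal/mol, 0.1 kcal/mol from the computed -33.5 kcal/mol, inside the class's margin of 0.5 kcal/mol; the nearer estimate is the class's.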